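On the left of `CC(C)O[C:9]1=[CH:2][CH2:8][N:3]=[N:7][C@H:6]1C>>CC(C)O/[C:9]([CH:2]=[CH2:8])=[CH:6]\C.[N:3]#[N:7]` an isopropoxy group sits on C9 and a methyl group on C6, and these two carbons are neighbours in a six-membered ring. C2 carries only hydrogen, and C8 is a plain methylene carbon. The two nitrogens, N3 and N7, are joined by a double bond, and each holds one ring carbon: N3 is tied to the methylene carbon C8, N7 to the methyl-bearing carbon C6.

Read across the arrow, C8-N3 and C6-N7 break, and the two nitrogens leave as dinitrogen. C8-C2 and C9-C6 each rise to a double bond, N3-N7 rises to a triple bond, and C2-C9 drops to a single bond. On the right, C6 and C8 are the two ends of the diene, and the isopropoxy group stays on the inner carbon C9.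

The step drawn here, read from left to right, is a retro-Diels-Alder loss of dinitrogen from a 3,6-dihydropyridazine to a diene.

The saddle point and the minima on both sides were optimised at B3LYP-D3(BJ)/def2-SVP. The levels B3LYP/def2-SVP and PBE0-D3(BJ)/def2-SVP are single points on those geometries. As a chemist deciding how much trust to put in one barrier, I ask two things. How high is this barrier at each level, and how far apart do the numbers lie?

Energies are given in electronic energy at B3LYP-D3(BJ)/def2-SVP in the gas phase, unless something else is named, and a barrier is counted from the reactant at its lowest located minimum. The calculation places this saddle point at a 10.3 kcal/mol barrier in electronic energy above the reactant at its lowest located minimum at B3LYP-D3(BJ)/def2-SVP in the gas phase. Next comes a 10.3 kcal/mol barrier in electronic energy above the reactant at its lowest located minimum at B3LYP/def2-SVP//B3LYP-D3(BJ)/def2-SVP in the gas phase. The third entry for the same saddle point is a 14.4 kcal/mol barrier in electronic energy above the reactant at its lowest located minimum at PBE0-D3(BJ)/def2-SVP//B3LYP-D3(BJ)/def2-SVP in the gas phase.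

Now the whole step, with the diene and dinitrogen apart. Here the calculation has a reaction energy of -29.8 kcal/mol in electronic energy between the separate, relaxed molecules of the two sides at B3LYP-D3(BJ)/def2-SVP in the gas phase. Next comes a reaction energy of -33.2 kcal/mol in electronic energy between the separate, relaxed molecules of the two sides at B3LYP/def2-SVP//B3LYP-D3(BJ)/def2-SVP in the gas phase. The third entry is a reaction energy of -21.8 kcal/mol in electronic energy between the separate, relaxed molecules of the two sides at PBE0-D3(BJ)/def2-SVP//B3LYP-D3(BJ)/def2-SVP in the gas phase.

What does the dispersion term do to the barrier? At B3LYP-D3(BJ)/def2-SVP, in electronic energy, the D3(BJ) dispersion term moves the barrier, counted from the reactant at its lowest located minimum, by 0.0 kcal/mol, which counts as about the same. And how large is the shift on changing the level? Going from B3LYP-D3(BJ)/def2-SVP to PBE0-D3(BJ)/def2-SVP//B3LYP-D3(BJ)/def2-SVP, in electronic energy in the gas phase, raises the barrier, counted from the reactant at its lowest located minimum, by 4.1 kcal/mol.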